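`CN(C)C(=O)[C:9]#[N+:7][N-:8]C.FC(F)(F)[N:4]=[CH2:2]`

The ring at issue holds five atoms, C9, N7, N8, C2 and N4, and the reaction that closes it is drawn as `CN(C)C(=O)[C:9]#[N+:7][N-:8]C.FC(F)(F)[N:4]=[CH2:2]>>CN(C)C(=O)[C:9]1=[N:7][N:8](C)[CH2:2][N:4]1C(F)(F)F`. As drawn, from left to right, this step is a 1,3-dipolar cycloaddition of a nitrile imine to an imine. Partner A is `C[N-:8][N+:7]#[C:9]C(=O)N(C)C`, which bears N7, N8 and C9, and partner B is `[CH2:2]=[N:4]C(F)(F)F`, which bears C2 and N4.

Read from the drawing, C9-N4 and N8-C2 are the two new bonds. N4-C2 drops to a single bond. C9-N7 is drawn triple in partner A and double in the product. The dimethylamide group stands on C9, a methyl group on N8 and a trifluoromethyl group on N4, while C2 is a methylene end. Three questions are open at this point. How far apart are the reacting atoms at the saddle point, how much of each bond change has taken place there, and which partner gives up charge to the other?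

The optimised structure has C9-N4 at 2.45 Å and N8-C2 at 2.03 Å at the transition state. Set beside these stand C9-N4 measuring 1.44 Å at the product end of the path and N8-C2 measuring 1.46 Å. For the extent of bonding, bond orders are Wiberg bond orders in the IAO basis and charges are IAO charges, at B3LYP-D3(BJ)/def2-SVP. The calculation finds C9-N4 with a bond order of 0.18 at the transition state and N8-C2 with a bond order of 0.38. The bonds already present carry C9-N7 with a bond order of 2.15, N4-C2 with a bond order of 1.55 and N8-N7 with a bond order of 1.40. C9-N4 stands at 17% of its change in bond order, and N8-C2 stands at 36% of its change in bond order. On average the two forming bonds stand at 26% of their change in bond order, and this is an early transition state.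

In which direction does charge move? Partner A has given up 0.21 e of charge at the transition state, and partner B has taken up 0.21 e of charge at the transition state. Among the frontier orbitals, the gap from the HOMO of partner A to the LUMO of partner B at B3LYP-D3(BJ)/def2-SVP, 4.5 eV, is smaller than the gap from the HOMO of partner B to the LUMO of partner A at B3LYP-D3(BJ)/def2-SVP, 7.5 eV.

What does it cost to bend each partner into shape? Throughout, energies are given in electronic energy at B3LYP-D3(BJ)/def2-TZVP//B3LYP-D3(BJ)/def2-SVP in the gas phase and a barrier is counted from the complex of the two partners, unless something else is named. The electronic distortion energy of partner A at B3LYP-D3(BJ)/def2-SVP in the gas phase, 14.0 kcal/mol, is larger than that of partner B, 7.3 kcal/mol. Against this stands an electronic interaction energy of -23.7 kcal/mol between the two distorted partners at the transition state at B3LYP-D3(BJ)/def2-SVP in the gas phase.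

How high is the step, and where does it end? The path has a single stage. The climb comes out as a 9.6 kcal/mol barrier in electronic energy above the complex of the two partners at B3LYP-D3(BJ)/def2-TZVP//B3LYP-D3(BJ)/def2-SVP in the gas phase. The step closes with a -40.3 kcal/mol reaction energy in electronic energy between the minima at the two ends of the path at B3LYP-D3(BJ)/def2-TZVP//B3LYP-D3(BJ)/def2-SVP in the gas phase. For steps of this kind the more reliable ωB97M-V/def2-TZVP puts the reaction energy about 12 kcal/mol lower than B3LYP-D3(BJ)/def2-TZVP does, which would make it about -52 kcal/mol for this step.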